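The forecaster could see the two drawn molecules, the product, and the list of bonds that change. It could see no energy, no distance and no bond order. On the drawn structures, partner A is `[CH2:6]=[CH:2]/[CH:7]=[CH:8]/C`, which bears C2, C6, C7 and C8, and partner B is `[CH2:9]=[CH:3]C(N)=O`, which bears C3 and C9. Partner A is a chain of four conjugated carbon atoms with a methyl group on C8. Partner B is an alkene, C9-C3, with an amide group on C3. The product `C[C@@H]1C=CCC[C@H]1C(N)=O` is a six-membered ring in which methyl and amide stand on neighbouring carbon atoms.

What must happen can be read off the drawing. C6-C9 forms and C8-C3 forms. C2-C7 rises to a double bond. C6-C2 drops to a single bond, C7-C8 drops to a single bond, and C9-C3 drops to a single bond. The path considered is the exo one, through a ring of six reacting atoms.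

Which of the two new bonds would be the shorter one at the saddle point? The forecaster reasoned that the amide group draws electron density mainly from C9. It reasoned that the methyl group pushes density through the chain toward C6. The pairing of C6 with C9 was therefore expected to be the tighter contact, and C8-C3 was expected to be the longer one.

How high would the barrier be? The forecaster reasoned that nothing breaks outright, so the cost should come only from reorganising the pi electrons. The forecaster thought that methyl and amide should reduce this cost relative to a pair without such groups.

Where on the path would the saddle point lie? The forecaster argued that two sigma bonds are bought with two pi bonds, so that much energy should be released. From this the forecaster concluded that both new bonds should still be long there.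

Now the optimised saddle point, beginning with the contact between the two unsubstituted ends. The structure shows C6-C9 measuring 2.05 Å at the transition state. On this distance, the forecast of 2.18 Å for C6-C9 is 0.13 Å longer than the calculated value and counts as a hit.

The other contact joins the carbon atom with the methyl group to the one with the amide group. The calculation finds C8-C3 measuring 2.50 Å. The forecast of 2.42 Å for C8-C3 is 0.08 Å shorter than the calculated value and counts as a hit.

The height of the saddle point comes next, and it needs a convention: energies are given in electronic energy at ωB97M-V/def2-TZVP//B3LYP-D3(BJ)/def2-SVP in the gas phase, unless something else is named, and a barrier is counted from the separated molecules. The climb comes out as a barrier of 16.7 kcal/mol in electronic energy above the separated molecules at ωB97M-V/def2-TZVP//B3LYP-D3(BJ)/def2-SVP in the gas phase. As to the energy, the blind forecast of 18.5 kcal/mol for the barrier in electronic energy above the separated molecules at ωB97M-V/def2-TZVP//B3LYP-D3(BJ)/def2-SVP in the gas phase lies 1.8 kcal/mol over the calculated value and counts as a hit.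

The remaining question is how far the new bonds have come at this point. For that purpose, the charges are IAO charges and the bond orders are of Wiberg's kind, in the IAO basis, at B3LYP-D3(BJ)/def2-SVP. Bond by bond, C6-C9 has covered 46% of the way to its product bond order at the transition state, and C8-C3 has covered 26% of the way to its product bond order. Over the pair, the two forming bonds have made 36% of their change in bond order on average. For the place of the saddle point on the path, the blind forecast that the transition state would be early holds: this is an early transition state.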